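In `CC(C)(C)OC(=O)[C@H:5]([C:9]#[CH:3])[O:2][CH:8]=[CH2:7]>>CC(C)(C)OC(=O)[CH:5]=[C:9]=[CH:3][CH2:7][CH:8]=[O:2]` the bond to be made is C7-C3 and the bond to be broken is O2-C5. The step drawn here, read from left to right, is a propargyl Claisen-type [3,3]-sigmatropic rearrangement to an allene. The reactant is a tert-butyl ester with one stereocentre, C5, drawn with a defined configuration. C5 carries a hydrogen, the ester carbonyl carbon, the alkyne carbon C9 and the ether oxygen O2. C9 is triply bonded to the terminal carbon C3, which bears one hydrogen. O2 links C5 to a vinyl group, in which C8 bears one hydrogen and is doubly bonded to the methylene end C7. Read along the chain, C3, C9, C5, O2, C8 and C7 are six atoms in a row. The two ends of this row, C3 and C7, are the atoms that become bonded, and the bond to be broken, O2-C5, lies at its middle. Neither drawn molecule holds a ring. At the saddle point the reacting atoms form a ring of six atoms, and the ester carbonyl group is s-cis to the forming C5-C9 double bond. Four further bonds change order. C8-O2 rises to a double bond, and C7-C8 drops to a single bond. C5-C9 rises to a double bond, and C9-C3, a triple bond in the reactant, drops to a double bond. The product is an open chain in which C5, C9 and C3 make up an allene. C5 now bears the ester group and one hydrogen, with no stereo mark as drawn, and C3 bears one hydrogen and the methylene carbon C7. C8 is an aldehyde carbon, with O2 as its carbonyl oxygen. Barriers from the reactant at its lowest located minimum, in electronic energy, in the gas phase, on geometries optimised at B3LYP-D3(BJ)/def2-SVP. Between M06-2X/def2-TZVP and ωB97M-V/def2-TZVP this step's barrier moves by -1.2 kcal/mol: from 32.4 kcal/mol to 31.2 kcal/mol. The class's own record, 112 steps computed alike: a median move of -1.2 kcal/mol, eight of ten from -1.8 kcal/mol to -0.9 kcal/mol: this step lies inside that span. Add the class's median to a barrier at M06-2X/def2-TZVP: in eight of ten or more of these steps the sum lay within 0.6 kcal/mol of the barrier at ωB97M-V/def2-TZVP; on a next step of the class allow for as much. For this step the sum is 31.2 kcal/mol and the barrier at ωB97M-V/def2-TZVP 31.2 kcal/mol: 0.0 kcal/mol apart, within the allowance; with nothing added the two barriers lie 1.2 kcal/mol apart; this step is itself among the 112 steps counted.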